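Before trusting any number, look at what is drawn: `[CH:6]#[N+:5][S-:7].COC[C:2](c1ncco1)=[O:8]>>COC[C@:2]1(c2ncco2)[CH:6]=[N:5][S:7][O:8]1`. C2 is a carbonyl carbon with O8 as its oxygen, and it carries a methoxymethyl group and a five-membered ring holding one nitrogen and one oxygen. C6 carries one hydrogen and is triple-bonded to N5, which is bonded to S7. N5 bears a formal positive charge and S7 a formal negative one. Partner A is `[CH:6]#[N+:5][S-:7]`, which bears N5, C6 and S7, and partner B is `COC[C:2](=[O:8])c1ncco1`, which bears C2 and O8. The step drawn here, read from left to right, is a 1,3-dipolar cycloaddition of a nitrile sulfide to a carbonyl group. This way round is computed here as a rival to the other one; whether partners of these two kinds take it in an experiment is not said here.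

Two bonds form, C6-C2 and S7-O8, and a five-membered ring of C2, C6, N5, S7 and O8 closes. C2-O8 drops to a single bond, and C6-N5 is drawn triple on the left and double on the right. What has to be known? How long are the forming bonds at the saddle point, how far has each come, and does the path pause anywhere?

The path runs in one stage. The saddle point has a single imaginary frequency of 457i cm-1 and shows 1.95 Å for C6-C2 and 2.47 Å for S7-O8 at the transition state. A length needs a yardstick, and the product end supplies it with C6-C2 at 1.54 Å at the product end of the path and S7-O8 at 1.73 Å. Lengths still leave progress open. The bond orders are of Wiberg's kind, in the IAO basis and the charges are IAO charges, at B3LYP-D3(BJ)/def2-SVP. At the saddle point the calculation has C6-C2 with a bond order of 0.43 at the transition state and S7-O8 with a bond order of 0.27. C6-C2 has made 46% of its change in bond order, and S7-O8 has made 33% of its change in bond order. On average the two forming bonds stand at 39% of their change in bond order, and the transition state is early.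

Which partner gives electrons? The frontier orbitals are one witness: the gap from the HOMO of partner B to the LUMO of partner A at B3LYP-D3(BJ)/def2-SVP, 6.1 eV, is larger than the gap from the HOMO of partner A to the LUMO of partner B at B3LYP-D3(BJ)/def2-SVP, 4.0 eV. The atoms are another, and each must be read at both ends of the comparison. S7 carries -0.13 e on S7 at the reactant end of the path and then 0.25 e on S7 at the transition state. C2 carries 0.33 e on C2 at the reactant end of the path and then 0.23 e on C2 at the transition state.

Now the energies, with their terms stated. What follows is electronic energy at ωB97M-V/def2-TZVP on geometries from B3LYP-D3(BJ)/def2-SVP in the gas phase wherever nothing else is named, with each barrier counted from the separated molecules. What does it cost to bend each partner into shape, and what comes back? The 19.8 kcal/mol of electronic energy to distort partner A, the 13.2 kcal/mol of electronic energy to distort partner B and the electronic interaction energy of -21.6 kcal/mol between them add up to the barrier of 11.4 kcal/mol in electronic energy above the separated molecules at B3LYP-D3(BJ)/def2-SVP in the gas phase. How high is the barrier, and how far can one functional be trusted alone? On the geometries optimised at B3LYP-D3(BJ)/def2-SVP, the saddle point's and those of the minima on both sides, the barrier in electronic energy above the separated molecules in the gas phase comes to 11.4 kcal/mol at B3LYP-D3(BJ)/def2-SVP, 18.1 kcal/mol at M06-2X/def2-TZVP, 17.1 kcal/mol at ωB97X-D/6-311+G(d,p), 18.2 kcal/mol at ωB97X-D/def2-TZVP and 15.9 kcal/mol at ωB97M-V/def2-TZVP. Where does the step end? The calculation arrives at a reaction energy in electronic energy between the separate, relaxed molecules of the two sides at ωB97M-V/def2-TZVP//B3LYP-D3(BJ)/def2-SVP in the gas phase that comes to -26.3 kcal/mol.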